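`C/[N:7]=[N+:8](\C)[N-:9]c1ccccc1F.Br[C:2]#[CH:6]`

I start with what sits on the reacting atoms. N7 carries a methyl group. N8 carries a methyl group too, and a formal positive charge. N9 carries a formal negative charge and a fluorophenyl ring. On the other partner, C2 carries bromine and C6 carries hydrogen. The reaction as drawn is `C/[N:7]=[N+:8](\C)[N-:9]c1ccccc1F.Br[C:2]#[CH:6]>>C[N:7]1[N:8](C)[N:9](c2ccccc2F)[CH:6]=[C:2]1Br`. The step drawn here, read from left to right, is a 1,3-dipolar cycloaddition of an azimine to an alkyne. Two bonds form, N7-C2 and N9-C6. N7-N8 drops to a single bond, and C2-C6 drops from a triple to a double bond. The new ring has five atoms, and I count three adjacent nitrogens in it.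

What could one foresee from these structures alone? The forecaster reasoned that the azimine was a high-energy, electron-rich dipole. N9 should be strongly nucleophilic. The forecaster reasoned that the nitrogen-nitrogen pi bond was weak and easily sacrificed. Bromine should lower the empty pi orbital of the alkyne somewhat. That pairing should ease the climb. The forecaster reasoned that two new sigma bonds to nitrogen would replace two pi bonds. The neutral ring should lie strongly downhill. Lone-pair repulsion among three consecutive nitrogens should temper that.

Now the height of the climb. I fix the convention first. Barriers are counted from the separated molecules; unless something else is named they are given in electronic energy, in the gas phase, at ωB97M-V/def2-TZVP//B3LYP-D3(BJ)/def2-SVP. The calculation gives a barrier in electronic energy above the separated molecules at ωB97M-V/def2-TZVP//B3LYP-D3(BJ)/def2-SVP in the gas phase that comes to 13.3 kcal/mol. The blind forecast of 13.0 kcal/mol for the barrier in electronic energy above the separated molecules at ωB97M-V/def2-TZVP//B3LYP-D3(BJ)/def2-SVP in the gas phase lies 0.3 kcal/mol under the calculated value and counts as a hit.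

That is my starting number, and I go through the other kinds of energy one at a time. Zero-point energy comes first, with a barrier in electronic energy with zero-point energy above the separated molecules at ωB97M-V/def2-TZVP//B3LYP-D3(BJ)/def2-SVP in the gas phase that comes to 14.0 kcal/mol. Enthalpy comes next, with a barrier in enthalpy above the separated molecules at ωB97M-V/def2-TZVP//B3LYP-D3(BJ)/def2-SVP in the gas phase that comes to 13.4 kcal/mol. Free energy is the third kind, and here the saddle point carries a barrier in free energy (harmonic, 1 atm) above the separated molecules at ωB97M-V/def2-TZVP//B3LYP-D3(BJ)/def2-SVP in the gas phase that comes to 25.7 kcal/mol.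

Then the soft vibrations. The treatment of low modes after Grimme places each vibration's entropy between that of a harmonic oscillator and that of a free rotor, closer to the rotor the softer the vibration, while zero-point energy and enthalpy stay harmonic. That treatment yields a barrier in free energy (low modes after Grimme, 1 atm) above the separated molecules at ωB97M-V/def2-TZVP//B3LYP-D3(BJ)/def2-SVP in the gas phase that comes to 26.1 kcal/mol.

Last comes the standard state. The harmonic treatment then shows a barrier in free energy (harmonic, 1 M) above the separated molecules at ωB97M-V/def2-TZVP//B3LYP-D3(BJ)/def2-SVP in the gas phase that comes to 23.8 kcal/mol. The Grimme treatment shows a barrier in free energy (low modes after Grimme, 1 M) above the separated molecules at ωB97M-V/def2-TZVP//B3LYP-D3(BJ)/def2-SVP in the gas phase that comes to 24.2 kcal/mol.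

Where does the step lead? The path carries a -50.0 kcal/mol reaction energy in electronic energy between the minima at the two ends of the path at ωB97M-V/def2-TZVP//B3LYP-D3(BJ)/def2-SVP in the gas phase. The same two minima give a -46.9 kcal/mol reaction energy in electronic energy between the minima at the two ends of the path at B3LYP-D3(BJ)/def2-SVP in the gas phase. The relaxed molecules give a -62.8 kcal/mol reaction energy in electronic energy between the separate, relaxed molecules of the two sides at ωB97M-V/def2-TZVP//B3LYP-D3(BJ)/def2-SVP in the gas phase. The blind forecast of -46.0 kcal/mol for the reaction energy in electronic energy between the separate, relaxed molecules of the two sides at ωB97M-V/def2-TZVP//B3LYP-D3(BJ)/def2-SVP in the gas phase lies 16.8 kcal/mol over the calculated value.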